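How much of this step's barrier and transition state could somebody work out from the structures alone?

Let us start with what the forecaster had in hand. It could see the structures, the bonds that change, the level, the medium and the question asked. It could see no number of the calculation: no energy, no distance, no bond order.

The step as drawn is `Br[C:3]([CH:8]=[CH2:9])=[CH2:4].c1coc(C[CH:7]=[O:2])c1>>Br[C:3]1=[CH:8][CH2:9][O:2][C@H:7](Cc2ccco2)[CH2:4]1`. As drawn, from left to right, this step is a hetero-Diels-Alder reaction of a diene with a heterodienophile. Partner A is `[CH2:9]=[CH:8][C:3](=[CH2:4])Br`, which bears C3, C4, C8 and C9, and partner B is `[O:2]=[CH:7]Cc1ccco1`, which bears O2 and C7.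

Read the drawing atom by atom. In partner A, C3 carries the bromine. It is joined to the methylene end C4 by a double bond and to C8 by a single bond, and C8 is joined to the methylene end C9 by a double bond. In partner B, C7 is the aldehyde carbon, double-bonded to O2, and a methylene group links C7 to the furan ring. Two bonds form, C4-C7 and C9-O2, and they close a ring of six atoms: C3, C4, C7, O2, C9 and C8. In the product C3-C8 rises to a double bond, C4-C3 and C8-C9 drop to single bonds, and C7-O2 drops to a single bond. The bromine stays on C3, and the furan ring stays outside the new ring.

The forecaster reasoned that an aldehyde with no catalyst would be a sluggish partner for this diene. It thought the carbonyl should be a weak dienophile. It judged that the bromine on C3 would perturb the diene only modestly. The forecaster reasoned that C7 should be the better acceptor and that C4 should be the more nucleophilic end. It expected C4-C7 to be the more advanced bond and expected C9-O2 to remain long. The forecaster judged that the transition state should be central overall.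

Now to the calculation: energies are given in electronic energy with zero-point energy at ωB97M-V/def2-TZVP//B3LYP-D3(BJ)/def2-SVP in the gas phase and a barrier is counted from the separated molecules, unless something else is named. Start with the route: the path has a single stage. A first figure for the climb is a 17.0 kcal/mol barrier above the separated molecules, in electronic energy at B3LYP-D3(BJ)/def2-SVP in the gas phase. Under the convention named above, the climb comes out as a 24.5 kcal/mol barrier above the separated molecules, in electronic energy with zero-point energy at ωB97M-V/def2-TZVP//B3LYP-D3(BJ)/def2-SVP in the gas phase. The blind forecast of 27.0 kcal/mol for the barrier in electronic energy with zero-point energy above the separated molecules at ωB97M-V/def2-TZVP//B3LYP-D3(BJ)/def2-SVP in the gas phase lies 2.5 kcal/mol over the calculated value.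

For the step as a whole there is a reaction energy of -25.6 kcal/mol between the separate, relaxed molecules of the two sides, in electronic energy with zero-point energy at ωB97M-V/def2-TZVP//B3LYP-D3(BJ)/def2-SVP in the gas phase.

What goes into the climb? Each partner pays for leaving its relaxed form, and the electronic distortion energy of partner A at B3LYP-D3(BJ)/def2-SVP in the gas phase, 25.8 kcal/mol, is larger than that of partner B, 14.0 kcal/mol. Against this cost stands an electronic interaction energy of -22.7 kcal/mol between the two distorted partners at the transition state at B3LYP-D3(BJ)/def2-SVP in the gas phase.

The frontier orbitals of the two partners start with the HOMO of partner A at -6.8 eV at B3LYP-D3(BJ)/def2-SVP and the LUMO of partner A at -1.3 eV at B3LYP-D3(BJ)/def2-SVP. Beside them stand the HOMO of partner B at -6.4 eV at B3LYP-D3(BJ)/def2-SVP and the LUMO of partner B at -0.9 eV at B3LYP-D3(BJ)/def2-SVP. Pairing them across the two partners, the gap from the HOMO of partner B to the LUMO of partner A at B3LYP-D3(BJ)/def2-SVP, 5.1 eV, is smaller than the gap from the HOMO of partner A to the LUMO of partner B at B3LYP-D3(BJ)/def2-SVP, 5.8 eV.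

For charges and for the bond orders further on, charges are IAO charges and bond orders are Wiberg bond orders in the IAO basis, at B3LYP-D3(BJ)/def2-SVP. Between the partners, partner A has given up 0.17 e of charge at the transition state, and partner B has taken up 0.17 e of charge at the transition state.

Now to the lengths of the two forming bonds. The optimised structure has C4-C7 measuring 2.07 Å at the transition state. The forecast of 2.05 Å for C4-C7 is 0.02 Å shorter than the calculated value and counts as a hit. The calculation also has C9-O2 measuring 2.02 Å. The forecast of 2.55 Å for C9-O2 is 0.53 Å longer than the calculated value.

Elsewhere in the ring being made, the saddle point carries a bond order of 1.39 for C3-C8 and a bond order of 1.41 for C4-C3. Beside these come a bond order of 1.48 for C8-C9 and a bond order of 1.45 for C7-O2.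

How far have the two forming bonds come? The bond order of C4-C7 at the transition state, 0.45, is larger than that of C9-O2, 0.36. C4-C7 stands at 46% of its change in bond order at the transition state, and C9-O2 stands at 36% of its change in bond order. The two forming bonds have made 41% of their change in bond order on average, with a synchronicity of 0.88 at the transition state.

Where along the path does that place the saddle point? The blind forecast that the transition state would be central holds: the saddle point is central.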